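Study note, groups at the reacting atoms, straight off the drawing: `O=[N+]([O-])c1cccc(/[N:2]=[CH:7]/[O:5][c:9]2ccccc2)c1>>O=[N+]([O-])c1cccc([N:2]([CH:7]=[O:5])[c:9]2ccccc2)c1`. The step drawn here, read from left to right, is a Chapman rearrangement.

On the left stands `O=[N+]([O-])c1cccc(/[N:2]=[CH:7]/[O:5][c:9]2ccccc2)c1`, an aryl formimidate. Its nitrogen, N2, carries a benzene ring with a nitro group meta to the ring carbon attached to N2, and N2 is doubly bonded to C7. C7 carries one hydrogen and O5. O5 links C7 to C9, a ring carbon of an unsubstituted phenyl group. Besides O5, C9 has just its two ring neighbours, and each of those neighbours carries a hydrogen. The nitro group is drawn with a formal plus on its nitrogen and a formal minus on one oxygen; each molecule is neutral overall.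

On the right stands `[O:5]=[CH:7][N:2]([c:9]1ccccc1)c1cccc([N+](=O)[O-])c1`, a formamide and an isomer of the molecule on the left. N2 has three partners here, all through single bonds: C7, C9 and the ring carbon of the nitro-bearing ring. C7 is a formyl carbon, with its hydrogen and a double bond to O5. O5 is a terminal oxygen, attached to no ring.

The new bond is C9-N2. C9-O5 is gone: C9 passes from O5 to N2, and the phenyl group ends up on nitrogen. In the drawing, O5-C7 rises to a double bond. C7-N2 drops to a single bond.

A reaction energy is the difference between the reactant and the product, each at its lowest located minimum; the comparison is of electronic energies in the gas phase; one set of geometries, optimised at B3LYP-D3(BJ)/def2-SVP, serves both levels. This step's reaction energy reads -14.8 kcal/mol at M06-2X/def2-TZVP and -16.2 kcal/mol at ωB97M-V/def2-TZVP: the reaction energy shifts by -1.4 kcal/mol. In this class, with 151 steps counted, the same change of level shifts the reaction energy by -1.2 kcal/mol in the median, by -1.7 kcal/mol to -0.7 kcal/mol in eight of ten; this step is among those counted and lies inside that span. As to a further step of the class, take 1.2 kcal/mol off its reaction energy at M06-2X/def2-TZVP to estimate the one at ωB97M-V/def2-TZVP, allowing 0.5 kcal/mol (how far that span reaches from its median); that margin is on the change of level alone. For this step the rule yields -14.8 kcal/mol less 1.2 kcal/mol, that is -16.0 kcal/mol; the value computed at ωB97M-V/def2-TZVP is -16.2 kcal/mol; the two values lie 0.2 kcal/mol apart, inside the margin.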